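Look at what sits around the reacting atoms in the step as drawn: `CC(C)C/C=C1\C[C@@H]([C@H](C[OH:1])OC(=O)CC(C)C)OC1=O.CN(C)c1cc[n+:7]([C:5](C)=O)cc1.CC(C)[C:9](=O)[O-:3]>>CC(C)C/C=C1\C[C@@H]([C@H](C[O:1][C:5](C)=O)OC(=O)CC(C)C)OC1=O.CC(C)[C:9](=O)[OH:3].CN(C)c1cc[n:7]cc1`. O1 is the oxygen of an alcohol group: it carries H1 and is bound to a methylene carbon. The carbon next to that methylene carries an ester group and is joined to a ring in the substrate. That ring has five atoms, and it is a ring ester with an exocyclic double bond.

C5 is the carbonyl carbon of an acetyl group. It bears a methyl group and a doubly bonded oxygen, and its remaining bond goes to N7. N7 is the ring nitrogen of the acetyl dimethylaminopyridinium and carries the formal positive charge. That ring has six atoms. A dimethylamino group stands on the ring carbon opposite N7. O3 is an oxygen of the isobutyrate: it is bound to C9 and carries the formal negative charge. C9 also bears a second oxygen and an isopropyl group.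

As drawn, the step is an acyl transfer from an acyl pyridinium ion to an alcohol, with a carboxylate taking the proton. Reading across the arrow, O1-C5 forms and H1-O3 forms, while C5-N7 breaks and O1-H1 breaks. The acetyl group changes partners from N7 to O1, and H1 changes partners from O1 to O3.

For the questions below, GFN2-xTB gave the Wiberg bond orders. How close has O1 come to C5 in the transition state? How much of C5-N7 remains there? Which oxygen holds H1 more firmly?

The optimised structure shows lengths of 2.05 Å for O1-C5 and 1.18 Å for H1-O3 and 1.52 Å for C5-N7 and 1.22 Å for O1-H1 in the transition state. The breaking bonds can be set against C5-N7 at 1.47 Å at the path's start and O1-H1 at 0.99 Å at the path's reactant end. The forming bonds can be set against O1-C5 at 1.37 Å at the path's end and H1-O3 at 0.98 Å at the product end.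

Around H1 the calculation yields a bond order of 0.46 for H1-O3 at the transition state and a bond order of 0.36 for O1-H1. Around C5 the structure has a bond order of 0.24 for O1-C5 and a bond order of 0.85 for C5-N7. The isobutyrate carries a bond order of 1.33 for C9-O3.

How high is the climb to this structure, and where does the step finish? For the energies, the zero is the reactant-side minimum, with gas-phase electronic energy; at the reactant end the molecules lie together as a single complex. The neural network potential OrbMol v2 yielded energies and geometries. The potential aims to copy ωB97M-V/def2-TZVPD. Every electronic energy holds a correction from a small network taught on like steps at the potential's target DFT level. The calculation returns a barrier of 5.3 kcal/mol. Across the arrow the step comes to a -15.7 kcal/mol reaction energy between the path's two minima, with the products still together as one complex. The barrier starts from a single arrangement and conformer of the partners, and a lower one may exist. Electronic energies include no zero-point energy, and a hydrogen moves in this step. The path ends with the pyridine off the carbon, and a shallow adduct in between cannot be ruled out at the reference level.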